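In the nitrile sulfide `C[C:5]#[N+:8][S-:9]`, a methyl group sits on C5, and the chain runs from C5 through N8 to S9, with a formal positive charge on N8 and a formal negative charge on S9. In the alkene `C[C:6](C)=[CH:4]c1ccco1`, two methyl groups sit on C6, while C4 bears one hydrogen and a furan ring, joined through the ring carbon next to the furan oxygen. The product as drawn is `C[C:5]1=[N:8][S:9][C:6](C)(C)[C@H:4]1c1ccco1`. As drawn, from left to right, this step is a 1,3-dipolar cycloaddition of a nitrile sulfide to an alkene.

The three atoms of the nitrile sulfide that take part are C5, N8 and S9. C5 and S9 are the two ends of the chain, and N8 stands between them, joined to C5 by a triple bond and to the sulfur by a single bond. The two atoms of the alkene that take part are C4 and C6, joined by a double bond. Each end of the nitrile sulfide meets one alkene carbon: C5 pairs with C4, the carbon that bears the furan ring, and S9 pairs with C6, the carbon that bears the two methyl groups. Two bonds form, C5-C4 and S9-C6. C4-C6 drops to a single bond. C5-N8, a triple bond in the nitrile sulfide, is drawn as a double bond in the product.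

The product holds a new five-membered ring of three carbons, one nitrogen and one sulfur. N8 and S9 are neutral as drawn. C5 keeps its methyl group and now bears C4 as well. C6 now bears S9 beside its two methyl groups. C4 keeps its hydrogen and its furan ring and is drawn as a stereocentre with a defined configuration.

Counted from the separated molecules; in this class two molecules meet at the saddle point; all at B3LYP-D3(BJ)/def2-SVP, geometries and harmonic frequencies too, as ideal gases at 298.15 K and 1 atm each. From electronic to Gibbs free energy a barrier adds three changes: zero-point energy, thermal enthalpy, and entropy times minus the temperature. This reaction's barrier: 7.6 kcal/mol in electronic energy, 20.4 kcal/mol in free energy; the correction is +12.8 kcal/mol. Two molecules become one unit at the saddle point, so free motion turns into vibration: the entropy term alone comes to +12.5 kcal/mol. Over 491 counted reactions of the class: a median of +13.3 kcal/mol, +12.2 kcal/mol to +14.8 kcal/mol for four in five; here it lies inside that range. Adding 13.3 kcal/mol to the electronic barrier of each of these reactions gave the one in free energy to within 1.5 kcal/mol in at least four cases in five: the margin to keep. 7.6 kcal/mol plus 13.3 kcal/mol makes 20.9 kcal/mol; computed: 20.4 kcal/mol; the gap, 0.5 kcal/mol, lies inside the margin.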